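The bonds to make and break, by their atom labels, can be read straight off the reaction as drawn: `CN(C)C(=O)[C@@H:9]([CH3:2])[S@@:1](C)=[O:5]>>CN(C)C(=O)[CH:9]=[CH2:2].C[S:1][OH:5]`. The step drawn here, read from left to right, is a sulfoxide syn elimination.

The list of changes is short. H2-O5 forms. H2-C2 breaks. C9-S1 breaks. That is one new bond and two lost ones, and C2-C9 rises to a double bond in the same step.

Now the molecules that carry those atoms. The reactant `[CH3:2][C@H:9](C(=O)N(C)C)[S@@:1](C)=[O:5]` is a propanamide with two methyl groups on the amide nitrogen and a methyl sulfoxide group on the carbon next to the carbonyl. That carbon is C9. As drawn, C9 carries four things: the dimethylamide group, one hydrogen, C2 and S1. C2 is a plain methyl carbon, and H2 is one of its three hydrogens. S1 is bonded to C9, to a methyl group of its own and to O5, and the link to O5 is drawn as a double bond. Both C9 and S1 are drawn as stereocentres. The methyl group on S1 and the two methyl groups on the amide nitrogen appear on no list of changing bonds.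

On the right-hand side stand two molecules. The first, `[CH2:2]=[CH:9]C(=O)N(C)C`, is the acrylamide: C2 is now a terminal methylene carbon with two hydrogens, C9 keeps its one hydrogen and the dimethylamide group, and the new double bond joins C2 to C9. The second, `C[S:1][OH:5]`, is methanesulfenic acid: S1 keeps its methyl group, and O5 is singly bonded to S1 and carries the former H2. Neither product has a stereocentre as drawn, so the stereo marks at C9 and S1 are gone.

Follow H2 through the step. It starts on C2, the carbon next to the one that bears sulfur, and it ends on O5, the oxygen of that same sulfur group. The sulfur leaves C9 with its oxygen and its methyl group, and it takes H2 along. One molecule goes in, two come out, and no other reagent appears in the drawn reaction. Every atom of the reactant is found again in the two products. In the transition state the amide carbonyl group is s-cis to the forming C2-C9 double bond.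

At B3LYP-D3(BJ)/def2-SVP in the gas phase: electronic energies, counted from the minimum at the reactant end of the path; a bond's progress is the share made of its change in Wiberg bond order between the path's two ends. 19.4 kcal/mol is the barrier, -5.8 kcal/mol the reaction energy. At the saddle point H2-O5 measures 1.30 Å (bond order 0.39), H2-C2 measures 1.31 Å (bond order 0.49) and C9-S1 measures 2.50 Å (bond order 0.34). The 34 steps of its class, computed alike, have a median of 50% for how far the three forming and breaking bonds have come at the saddle point, and eight of ten lie between 49% and 52%; here it is 53% on the mean: this step lies at the upper edge of that span, within a point of its end. Of these steps the half with a reaction energy of +1.1 kcal/mol or under has its saddle points at a median of 50%, the other half at 51%: within a point of each other: in this class the two halves do not part; this step is of the half with the lower reaction energies. Three classes, computed alike and ordered by their median reaction energies, each with that median and, behind it, the median of how far the bonds have come at its saddle points: a 1,3-dipolar cycloaddition of an azide to an alkyne, 153 steps: -66.5 kcal/mol, 22%; a [2+2] cycloaddition of a ketene with an alkene to a cyclobutanone, 53 steps: -28.4 kcal/mol, 41%; this step's class, 34 steps: +1.1 kcal/mol, 50%. Within 2 points of the median of this step's class: there lie eight of ten or more of its steps, and so much a next step of the class has to allow for. Oxidised sulfur needs a larger basis than def2-SVP. On the same geometries the more reliable ωB97M-V/def2-TZVP gives this step a barrier of 32.3 kcal/mol. For steps of this kind ωB97M-V/def2-TZVP puts the reaction energy about 9 kcal/mol higher than B3LYP-D3(BJ)/def2-SVP does, which would make it about +3 kcal/mol for this step. In electronic energy the step is therefore uphill, not downhill. At ωB97M-V/def2-TZVP the median reaction energy for this step's class would be about +10 kcal/mol in place of +1.1 kcal/mol.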